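`C[N+:6]([B-:7](F)(F)[CH2:2][C:1](c1c(F)c(F)c(F)c(F)c1F)=[CH2:3])=[CH2:4]`

The two reactions differ in one group: the substituent on C1 is pentafluorophenyl in `[CH2:3]=[C:1]([CH2:2][B-:7](F)(F)[N+:6](=[CH2:4])C)c1c(F)c(F)c(F)c(F)c1F` and 3-chlorophenyl in `[CH2:3]=[C:1]([CH2:2][B-:7](F)(F)[N+:6](=[CH2:4])C)c1cccc(Cl)c1`. Everything else in the two molecules is identical. B7 carries two fluorines and is bonded to C2 and to N6, and N6 carries a methyl group and a double bond to C4, with a formal positive charge on N6 and a formal negative charge on B7. The pentafluorophenyl member, with its reacting atoms labelled, runs as `C[N+:6]([B-:7](F)(F)[CH2:2][C:1](c1c(F)c(F)c(F)c(F)c1F)=[CH2:3])=[CH2:4]>>C[N:6]([B:7](F)F)[CH2:4][CH2:3][C:1](c1c(F)c(F)c(F)c(F)c1F)=[CH2:2]`. The chain C3, C1, C2, B7, N6, C4 has six atoms, and its two ends, C3 and C4, join. C3-C4 forms and C2-B7 breaks in the same step, while C1-C2 rises to a double bond and C1-C3 and C4-N6 drop to single bonds. The product is neutral, with B7 bonded to three atoms. The varied group thus sits on an atom that neither gains nor loses a bond as drawn, next to C3, which gains one, and next to C2, which loses one.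

What does the exchange of this group do to the barrier, and what does it do to each of the two bonds at the saddle point? Unless the sentence names something else, read every energy as electronic energy at ωB97M-V/def2-TZVP on geometries from B3LYP-D3(BJ)/def2-SVP in the gas phase and every barrier as measured from the reactant at its lowest located minimum. In the calculation, going from the pentafluorophenyl member to the 3-chlorophenyl member lowers the barrier in electronic energy above the reactant at its lowest located minimum at ωB97M-V/def2-TZVP//B3LYP-D3(BJ)/def2-SVP in the gas phase by 2.6 kcal/mol, from 11.1 kcal/mol to 8.5 kcal/mol.

The inquiry turns to the transition state of each member, and it opens at C3, the neighbour of C1 that takes up the new bond. Bond orders are Wiberg bond orders in the IAO basis, at B3LYP-D3(BJ)/def2-SVP. For this forming bond and for the overall progress of the two bonds, the two members are about the same in the C3-C4 distance and the mean share of their change in bond order that the two forming and breaking bonds have made, all at the transition state.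

How long is C2-B7, the breaking bond at the other neighbour of C1? The saddle point of the pentafluorophenyl member has a C2-B7 distance of 1.79 Å at the transition state of the pentafluorophenyl member, and that of the 3-chlorophenyl member has a C2-B7 distance of 1.76 Å at the transition state of the 3-chlorophenyl member.

Which of the two bonds has come further? At the transition state of the 3-chlorophenyl member, C3-C4 is further along than C2-B7. How evenly do the two bonds change? The synchronicity at the transition state of the pentafluorophenyl member, 0.80, is larger than that at the transition state of the 3-chlorophenyl member, 0.71. As for the place of the saddle point on the path, the transition state is early in both members.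

Where does the step end? The products are `C=C(CCN(C)B(F)F)c1c(F)c(F)c(F)c(F)c1F` and `C=C(CCN(C)B(F)F)c1cccc(Cl)c1`, and for this end of the path, the reaction energy in electronic energy between the reactant and the product, each at its lowest located minimum at ωB97M-V/def2-TZVP//B3LYP-D3(BJ)/def2-SVP in the gas phase for the pentafluorophenyl member, -23.2 kcal/mol, and that for the 3-chlorophenyl member, -23.7 kcal/mol, are about the same. The geometries come with barriers of their own: the barrier in electronic energy above the reactant at its lowest located minimum at B3LYP-D3(BJ)/def2-SVP in the gas phase for the 3-chlorophenyl member, 3.9 kcal/mol, is lower than that for the pentafluorophenyl member, 7.1 kcal/mol.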